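The groups on the reacting atoms can be read directly from the reaction as drawn: `C[C@@H:7](c1ccoc1)[OH:3].C/[CH:9]=[N:1]/C>>C[C:7](c1ccoc1)=[O:3].C[CH2:9][NH:1]C`. The step drawn here, read from left to right, is an uncatalysed transfer of two hydrogens from an alcohol to an imine. The alcohol `C[C@H:7]([OH:3])c1ccoc1` is a secondary one. Its alcohol carbon, C7, carries a methyl group, a furan ring, the oxygen O3 and the hydrogen H7, and the drawing gives this carbon a defined configuration. The furan ring has five atoms, four carbons and one oxygen. It is joined to the side chain through a ring carbon one atom removed from the ring oxygen, and this ring stands directly on a reacting atom. O3 carries H3 as its one further partner.

The imine `C/[CH:9]=[N:1]/C` is small by comparison of the drawn atoms. Its carbon, C9, carries a methyl group and one hydrogen of its own, and its nitrogen, N1, carries a methyl group. Each end of the carbon-nitrogen double bond thus bears one methyl group, and the furan ring of the alcohol has no counterpart on this partner.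

Two hydrogens change partners in this step. H7 goes from carbon to carbon: H7-C7 breaks and H7-C9 forms. H3 goes from oxygen to nitrogen: O3-H3 breaks and H3-N1 forms. Two bonds therefore form and two break, and between the heavy atoms two further bonds change their order. C7-O3 rises to a double bond, and C9-N1 drops to a single bond.

The ketone `C[C:7](=[O:3])c1ccoc1` has C7 bonded to the methyl group, the furan ring and O3, now a carbonyl oxygen, and the defined configuration of the alcohol carbon is gone. The amine `C[CH2:9][NH:1]C` has C9 as a methylene carbon, bearing its methyl group, its own hydrogen and the former H7. N1 is bonded to C9, to its methyl group and to the former H3, which makes the product a secondary amine with an ethyl and a methyl group on nitrogen. The methyl groups and the furan ring pass through the step with their bonds unchanged on the drawing. The drawing fixes these two ends, the alcohol with the imine on one side and the ketone with the amine on the other, and the path from the saddle point runs down to both of them. Energies are electronic, at B3LYP-D3(BJ)/def2-SVP in the gas phase, counted from the complex of the two partners; how far a bond has come means the share made of its change in Wiberg bond order between the path's two ends. The barrier comes to 29.8 kcal/mol, the reaction energy to -5.3 kcal/mol. The saddle point has H7-C9 at 1.54 Å (bond order 0.32), H3-N1 at 1.15 Å (bond order 0.59), H7-C7 at 1.27 Å (bond order 0.58) and O3-H3 at 1.36 Å (bond order 0.30). The 38 steps of its class, computed alike, have a median of 52% for how far the four forming and breaking bonds have come at the saddle point, and eight of ten lie between 49% and 56%; here it is 49% on the mean: this step lies at the lower edge of that span, within a point of its end. Halved at the median of their reaction energies, +2.2 kcal/mol, these steps show a median of 50% at the saddle points of the less uphill half and of 53% in the other half: in this class the bonds have come less far at the saddle points of the less uphill steps; this step is of the less uphill half. Over 116 classes computed alike the classes' saddle points lie at a median of 27% in the most downhill third of the classes, by their median reaction energies (-107.7 kcal/mol to -31.9 kcal/mol), of 40% in the middle third and of 51% in the third at the uphill end (-6.0 kcal/mol to +37.8 kcal/mol); this step's class, at +2.2 kcal/mol, stands in the last third; for related steps textbooks know this direction, the more downhill the earlier the saddle point, as the Hammond postulate. Within 4 points of the median of this step's class: there lie eight of ten or more of its steps, and so much a next step of the class has to allow for; less far the less uphill that next step is.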